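The ring of atoms in which the bonds change exists at the saddle point of `C[N:1](C)[C:2](C)(C)[NH:3][CH3:7]>>C[C:2](C)=[NH:3].C[N:1](C)[CH3:7]` and holds four atoms: N1, C2, N3 and C7. A class here gathers steps in which the same bonds change; in this step a carbon-nitrogen bond forms, two carbon-nitrogen bonds break and a carbon-nitrogen single bond becomes a double bond; its fellow members are steps that start from one molecule, from a public data set, recomputed here. The class takes in which changing bonds share an atom and leaves out all else in a structure; in size the members go up to 10 non-hydrogen atoms. The reactant is one open-chain molecule, and no atom in it carries a formal charge. At its centre stands C2, a saturated carbon with four single bonds: two to methyl groups, one to N1 and one to N3. N1 is a tertiary amine nitrogen: besides C2 it bears two methyl groups. N3 is a secondary amine nitrogen: besides C2 it bears one hydrogen and the methyl carbon C7. C7 is the carbon that changes partner, and it carries three hydrogens. The C7-N3 bond breaks and the C7-N1 bond forms, which hands this methyl group from one nitrogen to the other. The N1-C2 bond breaks as well, which parts the reactant into two molecules. The C2-N3 bond rises to a double bond. Of the two products, `C[C:2](C)=[NH:3]` is an imine: C2 now bears a double bond to N3, and N3 bears that double bond and its hydrogen. The other, `C[N:1](C)[CH3:7]`, is trimethylamine: N1 now bears three methyl groups. Both barriers count from the minimum at the reactant end of the path, at B3LYP-D3(BJ)/def2-SVP, with geometries and harmonic frequencies of that level, as an ideal gas at 298.15 K and 1 atm; in this class one molecule passes through the saddle point. From electronic to Gibbs free energy a barrier adds three changes: zero-point energy, thermal enthalpy, and entropy times minus the temperature. The electronic barrier of this step, 86.3 kcal/mol, becomes 83.9 kcal/mol in free energy: the correction amounts to -2.4 kcal/mol. 156 steps of the class are counted: their median correction is -1.9 kcal/mol, and four of five run from -3.6 kcal/mol to -0.6 kcal/mol; this step's correction lies inside that range. With only the electronic barrier of a further step in hand: take off 1.9 kcal/mol, keep 1.7 kcal/mol as margin; at least four of five counted steps lay inside. The rule's answer for this step is 84.4 kcal/mol, the calculated barrier 83.9 kcal/mol; they part by 0.5 kcal/mol: inside the margin.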